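How close can a forecast come to this transition state when it starts from nothing but the structures?

Let us begin with what the forecaster had in front of it: the structures, the bonds that change, the level and the medium. Every number of the calculation stayed hidden from it. Here is the step as it saw it: `C/[CH:4]=[CH:5]/[CH:7]=[CH:2]/C.COC(=O)OC[CH:9]=[O:1]>>COC(=O)OC[C@@H:9]1[C@@H:4](C)[CH:5]=[CH:7][C@@H:2](C)[O:1]1`. The step drawn here, read from left to right, is a hetero-Diels-Alder reaction of a diene with a heterodienophile. Partner A is `C/[CH:4]=[CH:5]/[CH:7]=[CH:2]/C`, which bears C2, C4, C5 and C7, and partner B is `COC(=O)OC[CH:9]=[O:1]`, which bears O1 and C9.

Read the drawing with me before we go on. C2 and C4 are the two ends of the diene, and each bears a methyl group. C9 is the aldehyde carbon, and a methylene group joins it to an oxygen of the carbonate group. Two bonds form, C4-C9 and C2-O1, and they close a ring of six atoms: O1, C9, C4, C5, C7 and C2. In the drawn product C5-C7 rises to a double bond, while C4-C5, C7-C2 and C9-O1 each drop to a single bond.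

Now follow the forecaster's thinking. The forecaster reasoned that C9 should be the electrophilic end of the carbon-oxygen double bond. It reasoned that the oxygen atoms of the carbonate group would pull electron density away and make C9 still more electrophilic. The forecaster thought that the methyl groups would raise the filled frontier orbital of the diene and make its ends more nucleophilic. The forecaster concluded that C4 attacking C9 should be the dominant interaction. It argued that oxygen would be the less nucleophilic atom, so C2-O1 should lag and stay long while C4-C9 should be well advanced. The forecaster reasoned that an aldehyde with no catalyst would be a mediocre dienophile, and it guessed a barrier from that thought. The forecaster concluded that the transition state should sit near the middle of the path and count as central.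

Now the calculation takes over, and geometry comes ahead of energy. The optimised saddle point has a C4-C9 distance of 2.05 Å at the transition state. The forecast of 2.05 Å for C4-C9 was exactly right, which counts as a hit. The new bond to oxygen comes in with a C2-O1 distance of 2.04 Å. The forecast of 2.30 Å for C2-O1 was 0.26 Å too long. For scale, the finished ring has a C4-C9 distance of 1.55 Å at the product end of the path and a C2-O1 distance of 1.43 Å.

Distances need a companion measure, and here the bond orders are of Wiberg's kind, in the IAO basis and the charges are IAO charges, at B3LYP-D3(BJ)/def2-SVP. Around the ring, the saddle point carries a bond order of 1.45 for C5-C7 at the transition state, a bond order of 1.37 for C4-C5 and a bond order of 1.41 for C7-C2. The old carbonyl bond stands at a bond order of 1.43 for C9-O1. The two new bonds come to a bond order of 0.47 for C4-C9 and a bond order of 0.34 for C2-O1. C4-C9 has covered 49% of the way to its product bond order, and C2-O1 has covered 36% of the way to its product bond order. On average the two forming bonds stand at 43% of their change in bond order, with a synchronicity of 0.85 at the transition state. The blind forecast that the transition state would be central holds: the transition state is central.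

Charge moves between the molecules as well: partner A has given up 0.26 e of charge at the transition state, and partner B has taken up 0.26 e of charge at the transition state. Along the path the bonds change in one stage.

Now the energies, and here the level is ωB97M-V/def2-TZVP//B3LYP-D3(BJ)/def2-SVP in the gas phase, energies are told in electronic energy and a barrier is measured from the separated molecules, save where something else is named. This step's numbers are for its exo transition state, which lies above the endo one. Between the frontier orbitals of the separate partners, the gap from the HOMO of partner B to the LUMO of partner A at B3LYP-D3(BJ)/def2-SVP, 6.8 eV, is larger than the gap from the HOMO of partner A to the LUMO of partner B at B3LYP-D3(BJ)/def2-SVP, 4.9 eV. Next comes the cost of bending the two molecules into their saddle-point shapes, set against what they recover from each other. The 27.2 kcal/mol of electronic energy to distort partner A, the 17.2 kcal/mol of electronic energy to distort partner B and the electronic interaction energy of -29.1 kcal/mol between them add up to the barrier of 15.3 kcal/mol in electronic energy above the separated molecules at B3LYP-D3(BJ)/def2-SVP in the gas phase. Over the whole step the calculation has a reaction energy that comes to -28.5 kcal/mol between the separate, relaxed molecules of the two sides, in electronic energy at ωB97M-V/def2-TZVP//B3LYP-D3(BJ)/def2-SVP in the gas phase.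

Last comes the height of the climb. The barrier in electronic energy above the separated molecules in the gas phase, always with the saddle point and the minima on both sides as optimised at B3LYP-D3(BJ)/def2-SVP, comes to 15.3 kcal/mol at B3LYP-D3(BJ)/def2-SVP, 20.6 kcal/mol at B3LYP-D3(BJ)/def2-TZVP, 20.3 kcal/mol at M06-2X/6-311+G(d,p), 18.2 kcal/mol at PBE0-D3(BJ)/def2-TZVP and 21.9 kcal/mol at ωB97M-V/def2-TZVP. The blind forecast of 24.0 kcal/mol for the barrier in electronic energy above the separated molecules at ωB97M-V/def2-TZVP//B3LYP-D3(BJ)/def2-SVP in the gas phase was 2.1 kcal/mol too high.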